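We begin at the board with the groups around the reacting atoms in `COC[C@H:3]([C:4]#[C:5]C)[O:2][S:7]C>>COC[CH:3]=[C:4]=[C:5](C)[S@:7](C)=[O:2]`. C3 carries a hydrogen and a methoxymethyl group, and it is bonded to O2 and to the alkyne carbon C4. C5, the far end of the triple bond, carries a methyl group. S7 carries a methyl group too, and it is bonded to O2. We draw C5-S7 as the new bond, and C3-O2 breaks. C4-C3 rises to a double bond, O2-S7 rises to a double bond, and the triple bond gives way to an allene. At the transition state the reacting atoms form a ring of five atoms.

As drawn, from left to right, this step is a [2,3]-sigmatropic rearrangement of a propargylic sulfenate to an allenyl sulfoxide.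

From the structures one would expect a concerted shift of five atoms with no charges to separate. The forecaster pictured a large and soft sulfur that would reach C5 readily. It reasoned that the lone pairs on S7 should attack C5 well and that O2 should let go of C3 easily. The forecaster assumed that the methoxymethyl group and the methyl on C5 would nudge the barrier up slightly. The forecaster argued that the strong sulfoxide bond and the new carbon-sulfur bond should outweigh the cost of the allene. It concluded that the step should run clearly downhill.

Here the level is ωB97M-V/def2-TZVP//B3LYP-D3(BJ)/def2-SVP in the gas phase, energies are told in electronic energy and a barrier is measured from the reactant at its lowest located minimum, save where something else is named. How high is the climb? The calculation gives a barrier of 22.4 kcal/mol in electronic energy above the reactant at its lowest located minimum at ωB97M-V/def2-TZVP//B3LYP-D3(BJ)/def2-SVP in the gas phase. On that height, the blind forecast of 20.0 kcal/mol for the barrier in electronic energy above the reactant at its lowest located minimum at ωB97M-V/def2-TZVP//B3LYP-D3(BJ)/def2-SVP in the gas phase came out 2.4 kcal/mol too low.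

Now we walk through the kinds of energy. Zero-point energy brings a barrier of 21.4 kcal/mol in electronic energy with zero-point energy above the reactant at its lowest located minimum at ωB97M-V/def2-TZVP//B3LYP-D3(BJ)/def2-SVP in the gas phase. Enthalpy comes in at a barrier of 20.8 kcal/mol in enthalpy above the reactant at its lowest located minimum at ωB97M-V/def2-TZVP//B3LYP-D3(BJ)/def2-SVP in the gas phase. Free energy stands at a barrier of 23.9 kcal/mol in free energy (harmonic, 1 atm) above the reactant at its lowest located minimum at ωB97M-V/def2-TZVP//B3LYP-D3(BJ)/def2-SVP in the gas phase. Treating the low modes separately gives a barrier of 22.6 kcal/mol in free energy (low modes after Grimme, 1 atm) above the reactant at its lowest located minimum at ωB97M-V/def2-TZVP//B3LYP-D3(BJ)/def2-SVP in the gas phase. The standard state names the pressure or the concentration at which each species enters a free energy, and for a dissolved species that is a fixed concentration. On the concentration scale, the harmonic treatment gives a barrier of 23.9 kcal/mol in free energy (harmonic, 1 M) above the reactant at its lowest located minimum at ωB97M-V/def2-TZVP//B3LYP-D3(BJ)/def2-SVP in the gas phase. The low-mode treatment on that scale gives a barrier of 22.6 kcal/mol in free energy (low modes after Grimme, 1 M) above the reactant at its lowest located minimum at ωB97M-V/def2-TZVP//B3LYP-D3(BJ)/def2-SVP in the gas phase.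

Next we keep the structures and change the method. Level after level on the same structures (the saddle point and the minima on both sides, from B3LYP-D3(BJ)/def2-SVP), the barrier in electronic energy above the reactant at its lowest located minimum in the gas phase reads 19.8 kcal/mol at B3LYP-D3(BJ)/def2-SVP, 26.3 kcal/mol at M06-2X/6-311+G(d,p), 27.1 kcal/mol at M06-2X/6-31G(d), 20.8 kcal/mol at PBE0-D3(BJ)/def2-SVP and 22.4 kcal/mol at ωB97M-V/def2-TZVP. Two of those values go beside the reference. With B3LYP-D3(BJ)/def2-SVP as the reference, M06-2X/6-311+G(d,p)//B3LYP-D3(BJ)/def2-SVP gives a barrier, counted from the reactant at its lowest located minimum, that is 6.5 kcal/mol higher, in electronic energy in the gas phase. With B3LYP-D3(BJ)/def2-SVP as the reference, M06-2X/6-31G(d)//B3LYP-D3(BJ)/def2-SVP gives a barrier, counted from the reactant at its lowest located minimum, that is 7.3 kcal/mol higher, in electronic energy in the gas phase.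

Where does the step lead? We find a reaction energy of -1.8 kcal/mol in electronic energy between the minima at the two ends of the path at ωB97M-V/def2-TZVP//B3LYP-D3(BJ)/def2-SVP in the gas phase. The step gives a reaction energy of -0.9 kcal/mol in electronic energy between the reactant and the product, each at its lowest located minimum at ωB97M-V/def2-TZVP//B3LYP-D3(BJ)/def2-SVP in the gas phase. The path also shows a reaction energy of 7.8 kcal/mol in electronic energy between the minima at the two ends of the path at B3LYP-D3(BJ)/def2-SVP in the gas phase. The blind forecast of -21.0 kcal/mol for the reaction energy in electronic energy between the reactant and the product, each at its lowest located minimum at ωB97M-V/def2-TZVP//B3LYP-D3(BJ)/def2-SVP in the gas phase came out 20.1 kcal/mol too low.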